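In `C[B:3](C)[CH2:5]/[CH:7]=[CH:2]\c1ccncc1>>C[B:3](C)[C@@H:2](c1ccncc1)[CH:7]=[CH2:5]`, the bond B3-C2 has to be made and the bond B3-C5 has to be broken. As drawn, from left to right, this step is a 1,3-borotropic shift of an allylboron compound.

What is the reactant? Boron atom B3 carries two methyl groups and the methylene carbon C5, three carbon substituents in all. C5 is bonded to C7, and C7 is joined by a double bond to C2. C2 bears one hydrogen and a pyridine ring. That ring is six-membered, holds one nitrogen, and is attached through the ring carbon opposite that nitrogen. As drawn, the double bond has C5 and the ring on the same side. No atom of the molecule carries a formal charge.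

What stays in place at the reacting atoms? The two methyl groups remain on B3 and the pyridine ring remains on C2. C5 keeps its two hydrogens, and C7 and C2 keep one each. Of all the atoms, boron alone changes its partner.

What happens along the carbon chain? C5-C7 rises to a double bond, and C7-C2 drops to a single bond. The chain of C5, C7 and C2 stays intact, with its double bond at the other end.

What is new in the product? B3 is now bonded to C2, which bears boron, the ring, C7 and a hydrogen, four different substituents, and is drawn as a stereocentre with one configuration. C5 is now a terminal methylene end.

Geometries from B3LYP-D3(BJ)/def2-SVP; on them electronic energies in the gas phase, barriers from the reactant at its lowest located minimum.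

Between B3LYP-D3(BJ)/def2-SVP and B3LYP-D3(BJ)/def2-TZVP this step's barrier moves by +1.8 kcal/mol: from 16.6 kcal/mol to 18.4 kcal/mol.

Over 87 steps of the class, computed alike, that change has a median of +2.2 kcal/mol; its middle eight tenths run from +1.6 kcal/mol to +2.8 kcal/mol: this step lies inside that span.

A next step of this class computed alike: its barrier at B3LYP-D3(BJ)/def2-SVP plus the class's median, give or take 0.6 kcal/mol, is what to expect at B3LYP-D3(BJ)/def2-TZVP: it held in eight of ten or more of these steps.

For this step the sum is 18.8 kcal/mol and the barrier at B3LYP-D3(BJ)/def2-TZVP 18.4 kcal/mol: 0.4 kcal/mol apart, within the allowance; with nothing added the two barriers lie 1.8 kcal/mol apart; this step is one of the 87 steps counted.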